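Start with what the drawing shows. The ethyl member is `CC[c:6]1o[cH:2][cH:5][cH:7]1.Fc1cccc([CH:1]=[O:4])c1>>CC[C@:6]12O[C@H:2]([CH:5]=[CH:7]1)[C@H:1](c1cccc(F)c1)[O:4]2`: the furan `CC[c:6]1[cH:7][cH:5][cH:2]o1` meets the aldehyde `[O:4]=[CH:1]c1cccc(F)c1`, and the two bonds that form are C2-C1 and C6-O4. C2 carries only a hydrogen. C6 carries the ethyl group. The methoxy member, `CO[c:6]1[cH:7][cH:5][cH:2]o1` with the same aldehyde, differs in that one group on C6. The change sits directly on an atom that gains a bond; C2, C1 and O4 carry the same groups in both members.

What can the structures alone tell about the barrier? The forecaster reasoned that C2-C1 would run ahead of C6-O4, with positive charge gathering on C6. It argued that the methoxy oxygen would feed a lone pair straight into that charge. The forecaster thought that an ethyl group would help only weakly. It reasoned that the methoxy group would also raise the occupied frontier orbital of the furan. The forecaster concluded that the methoxy member would have the lower barrier, and it guessed a figure for the gap.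

Energies are given in electronic energy at ωB97M-V/def2-TZVP//B3LYP-D3(BJ)/def2-SVP in the gas phase and a barrier is counted from the separated molecules, unless something else is named. The blind forecast that the methoxy member would have the lower barrier holds: the barrier in electronic energy above the separated molecules at ωB97M-V/def2-TZVP//B3LYP-D3(BJ)/def2-SVP in the gas phase for the methoxy member, 14.6 kcal/mol, is lower than that for the ethyl member, 21.2 kcal/mol. On the size of the gap, the blind forecast of 3.5 kcal/mol for the gap by which the methoxy member would lie below the other, both barriers taken in electronic energy above the separated molecules at ωB97M-V/def2-TZVP//B3LYP-D3(BJ)/def2-SVP in the gas phase, came out 3.1 kcal/mol too small. In the calculation, the barrier in electronic energy above the separated molecules at ωB97M-V/def2-TZVP//B3LYP-D3(BJ)/def2-SVP in the gas phase of the ethyl member lies 6.6 kcal/mol above that of the methoxy member.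

That is a difference in energy, and it leaves open what differs at the transition state. For the question of how far each bond has come there, the bond orders are of Wiberg's kind, in the IAO basis, at B3LYP-D3(BJ)/def2-SVP. The bond to ask about is the one on the changed atom, C6-O4. The share of its change in bond order that C6-O4 has made at the transition state of the methoxy member, 33%, is smaller than that at the transition state of the ethyl member, 43%. And the other forming bond, on the carbon that carries only a hydrogen, and the pair of bonds as a whole? The two members are about the same in the mean share of their change in bond order that the two forming bonds have made and the share of its change in bond order that C2-C1 has made, all at the transition state. Which of the two bonds is further along inside the methoxy member? C2-C1 is further along than C6-O4 at the transition state of the methoxy member. How evenly do the two bonds change? The synchronicity at the transition state of the methoxy member, 0.65, is smaller than that at the transition state of the ethyl member, 0.81. Where on the path does the saddle point stand? The transition state is central in both members. And where does the step end, once both new bonds have closed? The reaction energy in electronic energy between the separate, relaxed molecules of the two sides at ωB97M-V/def2-TZVP//B3LYP-D3(BJ)/def2-SVP in the gas phase for the methoxy member, -4.2 kcal/mol, is lower than that for the ethyl member, 0.9 kcal/mol.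

Does the share of its change that C6-O4 has made go along with the barrier here?

In this pair the lower barrier in electronic energy above the separated molecules at ωB97M-V/def2-TZVP//B3LYP-D3(BJ)/def2-SVP in the gas phase goes with the smaller share of its change in bond order that C6-O4 has made at the transition state.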